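`CO[C:6]1=[CH:9][C:1](=O)[C@H:4]1OC(F)(F)F`

Notes to self: start from the four-membered ring, because everything happens around it. C1 is the carbonyl carbon. C4, next to it, carries one hydrogen and the trifluoromethoxy group. C6 carries the methoxy group and is joined to C4. C9 carries one hydrogen, sits between C6 and C1, and shares the ring double bond with C6. C4 is the one ring carbon with no double bond. The ring as drawn for the Z-alkene path is `CO[C:6]1=[CH:9][C:1](=O)[C@H:4]1OC(F)(F)F`.

Both paths change the same bonds. C1-C4 breaks, so the ring opens. C1-C9 rises to a double bond, C6-C4 rises to a double bond, and C9-C6 drops to a single bond. C1 ends up as the central ketene carbon, with the new alkene attached through C9. Each path takes its name from the geometry of the new C6-C4 double bond. One is the Z-alkene path, `CO[C:6]1=[CH:9][C:1](=O)[C@H:4]1OC(F)(F)F>>CO/[C:6]([CH:9]=[C:1]=O)=[CH:4]\OC(F)(F)F`, and the other is the E-alkene path, `CO[C:6]1=[CH:9][C:1](=O)[C@@H:4]1OC(F)(F)F>>CO/[C:6]([CH:9]=[C:1]=O)=[CH:4]/OC(F)(F)F`. The starting rings in these drawings are mirror images, but either enantiomer can take either path.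

The forecaster pictured one ring opening with two senses of twist at C4. It reasoned that the trifluoromethoxy group would rotate outward, away from the forming chain, on the way to the Z-alkene and inward, toward that chain, on the way to the E-alkene. The forecaster argued that inward rotation would push an oxygen lone pair into the filled orbitals of the forming diene. It expected that outward rotation would let the lone pair mix with the empty orbital developing at the breaking bond. The forecaster thought that the trifluoromethyl group on that oxygen would weaken the donation, which should shrink the preference without changing its direction. Inward rotation would also bring the whole group close to C9, while outward rotation would put a hydrogen there. The forecaster expected that the Z-alkene path would have the lower barrier. It judged that the gap between the two barriers would be clear and would be trimmed by the electron-poor oxygen.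

The level is ωB97M-V/def2-TZVP//B3LYP-D3(BJ)/def2-SVP in the gas phase and the energies are given in electronic energy, unless something else is named; a barrier is counted from the reactant at its lowest located minimum. The blind forecast that the Z-alkene path would have the lower barrier holds: the barrier in electronic energy above the reactant at its lowest located minimum at ωB97M-V/def2-TZVP//B3LYP-D3(BJ)/def2-SVP in the gas phase on the E-alkene path, 32.6 kcal/mol, is higher than that on the Z-alkene path, 25.5 kcal/mol. On the size of the separation, the blind forecast of 7.0 kcal/mol for the gap by which the Z-alkene path would lie below the other, both barriers taken in electronic energy above the reactant at its lowest located minimum at ωB97M-V/def2-TZVP//B3LYP-D3(BJ)/def2-SVP in the gas phase, came out 0.1 kcal/mol too small, which counts as a hit.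

Setting the two paths side by side, the Z-alkene path is favoured over the E-alkene path, of the paths computed, and the barrier in electronic energy above the reactant at its lowest located minimum at ωB97M-V/def2-TZVP//B3LYP-D3(BJ)/def2-SVP in the gas phase of the Z-alkene path lies 7.1 kcal/mol below that of the E-alkene path.

Next, a look inside the two transition states. Bond orders are Wiberg bond orders in the IAO basis and charges are IAO charges, at B3LYP-D3(BJ)/def2-SVP. The transition state is late in both paths. For the breaking bond, the share of its change in bond order that C1-C4 has made at the E-alkene transition state, 64%, and that at the Z-alkene transition state, 60%, are about the same.

How is charge spread over the two ends of C1-C4 at these saddle points? At the end that becomes the central ketene carbon, the charge on C1 at the E-alkene transition state, 0.43 e, is more positive than that at the Z-alkene transition state, 0.40 e. At the end that carries the trifluoromethoxy group, the charge on C4 at the Z-alkene transition state, -0.09 e, is more positive than that at the E-alkene transition state, -0.12 e.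

And the products? The reaction energy in electronic energy between the separate, relaxed molecules of the two sides at ωB97M-V/def2-TZVP//B3LYP-D3(BJ)/def2-SVP in the gas phase on the E-alkene path, 3.8 kcal/mol, is lower than that on the Z-alkene path, 6.3 kcal/mol.

For the level that supplied the geometries, the barrier in electronic energy above the reactant at its lowest located minimum at B3LYP-D3(BJ)/def2-SVP in the gas phase on the E-alkene path, 29.5 kcal/mol, is higher than that on the Z-alkene path, 22.1 kcal/mol.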